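The forecaster had the drawn structures, the list of bonds that change, and nothing computed: no energy, no length, no bond order. The reactant is `C=[CH:5][CH:1](N)[C:3](=C)[C:6](C)=[CH2:2]`. It falls into two molecules, `C=[C:3]=[C:6](C)[CH3:2]` and `C=[C:5]=[CH:1]N`. Reading the drawings side by side, H5 sits on C5 in the reactant and on C2 in the product, so H5-C5 breaks and C2-H5 forms. The single bond C3-C1 breaks, and that is what splits the carbon skeleton into two fragments. C1-C5 rises to a double bond, C6-C3 rises to a double bond, and C2-C6 drops to a single bond. The six reacting atoms form a ring of six at the transition state. Each product carries two double bonds that share one carbon atom, and the amino group stays on C1.

The forecaster reasoned that a carbon-carbon single bond was being traded for cumulated double bonds in both fragments, and that the step should therefore cost a great deal of energy. It reasoned that giving up the conjugated diene of the reactant would add to the cost, while the amino group next to the new double bond would return a small part. The forecaster thought the hydrogen on C5 would be firmly bound and badly placed for the transfer, because it is a vinylic hydrogen. To reach a barrier, the forecaster pictured the back reaction between the two products, guessed a barrier for it, and expected the forward barrier to be that guess stacked upon the energy cost of the step. It reasoned that the amino group on C1 and the unsaturated surroundings of C3 should steady whatever character develops at those two atoms as their bond breaks, so it expected the barrier to be somewhat below that first estimate. The forecaster argued that a step costing so much energy should have a transition state looking like the products, that is, a late one. The forecaster expected C3-C1 to be considerably stretched there. It expected the hydrogen transfer to stand at or beyond its middle, with H5-C5 stretched accordingly.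

The RGD1 data set gives the saddle point and the energies: electronic energies at B3LYP-D3/TZVP in the gas phase, each side as the set optimised it, each molecule on its own. Ours, on the set's geometries, are the bond orders (Wiberg, IAO basis) and the IAO charges, at B3LYP-D3(BJ)/def2-SVP. The set assigned the saddle point to this reaction with a trained classifier, and it reports no path followed from it at a DFT level.

The geometry comes before the energies. For the hydrogen, the optimised saddle point has an H5-C5 distance of 1.32 Å at the transition state, and the forecast of 1.45 Å for H5-C5 was 0.13 Å too long, which counts as a hit. Its new partner is at hand as well, with a C2-H5 distance of 1.45 Å. The carbon-carbon bond that splits the skeleton shows a C3-C1 distance of 2.68 Å. On that separation, the forecast of 2.20 Å for C3-C1 was 0.48 Å too short.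

The bond orders describe the same picture in another currency. The calculation finds an H5-C5 bond order of 0.51 and a C2-H5 bond order of 0.40, beside a C3-C1 bond order of 0.18. Expressed as shares of each bond's change: H5-C5 stands at 45% of its change in bond order, and C2-H5 stands at 42% of its change in bond order. The hydrogen transfer thus stands a little short of its middle, less far along than the forecaster expected. For the skeleton bond, C3-C1 stands at 81% of its change in bond order. Comparing the two breaking bonds, at the transition state, C3-C1 is further along than H5-C5. The bonds that only change their order show a C1-C5 bond order of 1.36 at the transition state, a C6-C3 bond order of 1.60 and a C2-C6 bond order of 1.25. Over the whole set, on average the three forming and breaking bonds stand at 56% of their change in bond order. As to where the saddle point stands between the two sides, the blind forecast that the transition state would be late does not hold: the saddle point is central.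

Now the energies. The fragmentation comes with a reaction energy of 37.0 kcal/mol. Seen from the two allenes, there is a reverse barrier above the separate products that comes to 30.8 kcal/mol. In the forward direction the data set has a 67.8 kcal/mol barrier above the reactant; the blind forecast of 73.0 kcal/mol for the barrier was 5.2 kcal/mol too high.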